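`O=c1o[cH:3][cH:7][cH:8][c:1]1C(F)(F)F.Br[C:2]#[CH:9]>>O=C1O[C@@H:3]2[CH:7]=[CH:8][C@@:1]1(C(F)(F)F)[C:2](Br)=[CH:9]2`

`C[Si](C)(C)[c:1]1c(=O)o[cH:3][cH:7][cH:8]1.Br[C:2]#[CH:9]>>C[Si](C)(C)[C@@:1]12C(=O)O[C@@H:3]([CH:7]=[CH:8]1)[CH:9]=[C:2]2Br`

Each of the two reactions drawn here, read from left to right, is a Diels-Alder reaction of a 2-pyrone with an alkyne.

Single change: the group on C1, trifluoromethyl in the trifluoromethyl member and trimethylsilyl in the trimethylsilyl member; the rest of the drawing is shared. Each pyrone is a six-membered ring made of the ring oxygen, the carbonyl carbon, C3, C7, C8 and C1, with C3 bonded to the ring oxygen and C1 bonded to the carbonyl carbon. The partner in both reactions is bromoacetylene, with the bromine on C2 and the hydrogen on C9. Two bonds form, C1-C2 and C3-C9, and none breaks. C1-C8 drops to a single bond, C7-C3 drops to a single bond, C8-C7 rises to a double bond, and C2-C9 goes from triple to double. The varied group therefore sits directly on a reacting atom: C1 gains a bond and keeps the group. Products: bridged bicyclic lactones with bridgeheads C1 and C3. Three bridges link them: the lactone's carbonyl carbon and ring oxygen, the C8-C7 double bond, and the C2-C9 double bond, with the bromine on C2. C1 ends up as a quaternary carbon.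

Both members' barriers are counted from the separated molecules; a gap is called only where it is larger than 1.0 kcal/mol; no structure is optimised anew for either level: the geometries are those of B3LYP-D3(BJ)/def2-SVP; the numbers compared are electronic energies in the gas phase.

The trifluoromethyl member's barrier stands at 29.5 kcal/mol and the trimethylsilyl member's at 31.5 kcal/mol at B3LYP/def2-SVP; between the two lies a gap of 2.0 kcal/mol, the trifluoromethyl member being the lower.

The trifluoromethyl member comes to a barrier of 20.5 kcal/mol at B3LYP-D3(BJ)/def2-SVP, the trimethylsilyl member to one of 20.3 kcal/mol: the two lie 0.2 kcal/mol apart, too close to call.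

With the change of level the trifluoromethyl member's barrier moves by -9.0 kcal/mol and the trimethylsilyl member's by -11.2 kcal/mol; the gap between the two, counted as the trimethylsilyl member's barrier less the trifluoromethyl member's, changes from +2.0 kcal/mol to -0.2 kcal/mol, by 2.2 kcal/mol.

With 533 pairs of 315 reactions of this class counted, a gap moves by 0.9 kcal/mol in the median where a barrier moves by 9.3 kcal/mol (sizes alone), and by 2.0 kcal/mol or less in eight pairs of ten; where the gap is called at B3LYP/def2-SVP, in 329 pairs, the order holds at B3LYP-D3(BJ)/def2-SVP in 238, turns in 6 and is too close to call in 85; the count holds this pair too.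

Turning to a further pair of the class, the gap at B3LYP/def2-SVP stands for the gap at B3LYP-D3(BJ)/def2-SVP, give or take 2.0 kcal/mol in eight cases of ten; a barrier by itself moves by 9.3 kcal/mol in the median, at least twice as far as a gap (0.9 kcal/mol); how true either level is lies outside these numbers.

This pair's own move of the gap, 2.2 kcal/mol, lies beyond the 2.0 kcal/mol of eight in ten; the pair's order, called at B3LYP/def2-SVP, comes too close to call at B3LYP-D3(BJ)/def2-SVP.

How often such an estimate holds was counted on some computed cases of the class; for further cases it may hold less often.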